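Let me look at what sits on the reacting atoms in `C[Si](C)(C)CC[C:3]#[CH:8].C[B:9](Cl)[Cl:7]>>C[Si](C)(C)CC/[C:3](=[CH:8]/[Cl:7])[B:9](C)Cl`. C3 is the inner alkyne carbon. It carries a chain of two methylene groups, and that chain ends at a silicon with three methyl groups. C8 is the terminal alkyne carbon and carries one hydrogen. B9 carries a methyl group and two chlorines, and Cl7 is one of those two. That is my inventory, and I commit to it.

The step drawn here, read from left to right, is a haloboration of an alkyne, boron and the halogen adding to one side over four centres.

Now I count the changes. In the product B9 sits on C3 and Cl7 sits on C8, with the other chlorine and the methyl group still on B9. So C3-B9 forms, C8-Cl7 forms and B9-Cl7 breaks. C3-C8 is drawn triple on the reactant side and double on the product side. Two bonds form and one breaks. The chain stays on C3 and the hydrogen stays on C8. That settles the drawing. I want three things from the path: how high it goes, where its top lies, and how the bonds change relative to one another.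

I fix my terms now. What follows is electronic energy at B3LYP-D3(BJ)/def2-SVP in the gas phase, with each barrier counted from the complex of the two partners, wherever nothing else is named. By bond order is meant the Wiberg bond order in the IAO basis.

I start by looking at C3-B9, C8-Cl7 and B9-Cl7. Once 1% of the stretch of the path in which the bonds change lies behind, the electronic energy at B3LYP-D3(BJ)/def2-SVP in the gas phase has come to 7.0 kcal/mol above the complex of the two partners; C3-B9 measures 2.50 Å (bond order 0.10), C8-Cl7 measures 2.90 Å (0.00), B9-Cl7 measures 1.79 Å (1.12).

How high is the top of the climb? The climb comes to a barrier of 20.3 kcal/mol above the complex of the two partners, in electronic energy at B3LYP-D3(BJ)/def2-SVP in the gas phase. Beside that figure I set a barrier of 22.5 kcal/mol above the complex of the two partners, in electronic energy at ωB97M-V/def2-TZVP//B3LYP-D3(BJ)/def2-SVP in the gas phase.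

Where does the transition state lie? 37% of the stretch of the path in which the bonds change lies before the transition state. Judged by how far the bond changes have come at the transition state, 43% on average (under 40% early, over 60% late), the transition state is central; the per cent of the stretch says where it lies on the way, which is another measure.

Now I stay at that saddle point and compare the new bonds. Which has come further, C3-B9 or C8-Cl7? C3-B9 is further along than C8-Cl7 at the transition state. And how does B9-Cl7 stand against C3-B9 there? At the transition state, B9-Cl7 is less advanced than C3-B9.

Where on the stretch does each bond stand half changed? C3-B9 is half changed at 30% of the stretch of the path in which the bonds change, C8-Cl7 is half changed at 44% of that stretch, and B9-Cl7 is half changed at 47% of that stretch.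

Cl7 is the atom shared by two of these bonds. Do C8-Cl7 and B9-Cl7 change together or one after the other? Along the path C8-Cl7 and B9-Cl7 change together.

I take C3-B9, C8-Cl7 and B9-Cl7 once more, on the product side of the top. Once 99% of the stretch of the path in which the bonds change lies behind, the electronic energy at B3LYP-D3(BJ)/def2-SVP in the gas phase has come to 6.6 kcal/mol below the complex of the two partners; C3-B9 measures 1.57 Å (bond order 0.95), C8-Cl7 measures 1.77 Å (1.00), B9-Cl7 measures 2.83 Å (0.08). At 99% of that stretch the path is not yet at its end: the energy there lies 2.4 kcal/mol above the minimum at the product end of the path. The calculation gives a -9.0 kcal/mol reaction energy between the minima at the two ends of the path, in electronic energy at B3LYP-D3(BJ)/def2-SVP in the gas phase.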